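On both sides of the step the same atoms stay bonded in the same order, and the drawings of start and end coincide. The molecule is this one: `n1c([c:4]([C:3]#N)[c:5]([cH:10]c1-c1ccc(cc1)Cl)-[c:8]1[cH:2]ccc[c:9]1[Cl:1])SCC(N1CCOCC1)=O`. Its pyridine ring also carries a sulfur chain ending in a morpholine amide and a further chlorophenyl ring, and both stay attached throughout. The moving part is the bond C5-C8, which links the pyridine ring to the benzene ring bearing Cl1. The motion is the passage of two linked aromatic rings through one plane. Around C5-C8, C10 bears a hydrogen, C4 bears a cyano group, C2 bears a hydrogen and C9 bears a chlorine. Both geometries and energies were computed with OrbMol v2 (a neural network potential). In the flat form C4 lines up with C2, and C10 with C9.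

Working blind, the forecaster saw a biaryl with one substituted ortho position on each ring and judged that chlorine and the cyano carbon could not both be accommodated near coplanarity, so the rings had to sit well twisted, with some conjugation pulling the angle below perpendicular. It reasoned that this passage was the easier of the two, because chlorine and cyano lay on opposite sides of the bond and never met each other. The chlorine against hydrogen contact looked like the main cost, chlorine being bulky and the hydrogen unable to retreat far, while the slim, linear cyano group promised a milder contact, though its carbon still pressed on the hydrogen on C2. The sulfur side chain next to C4 seemed to add a little pressure by stopping the cyano group from bending away. Splayed exocyclic bonds, out-of-plane bending and a stretched central bond offered relief, and regained conjugation offset a little of the cost. The forecaster therefore committed to a moderate barrier for a rotation it took to be quick.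

The calculation answers these reasons in turn, beginning with the energies. The zero is the starting form, in gas-phase electronic energy. The path requires a climb of 14.7 kcal/mol to the saddle point. The path began from one starting conformer. Set against the forecast, the verdict on the barrier is plain: the guess for the barrier, 9.5 kcal/mol, was 5.2 kcal/mol too low. End minus start is 0.4 kcal/mol, too little to call one the lower. The potential aims to copy ωB97M-V with def2-TZVPD. The geometry carries the rest of the account. The twist about C5-C8 reads 2° at the transition state, against about 65° at the start and about 65° at the end. On the forecaster's reading of the opening angle, the guess for the twist at the start, 66°, lay about 1° too wide. The torsion angle C4-C5-C8-C9 measures -178° at the saddle. At the start C5-C8 is 1.48 Å, at the saddle point 1.51 Å, at the end 1.48 Å. The angle C5-C8-C9 passes from 123° through 127° at the saddle to 122°. Two contacts complete the picture. Where C4 passes C2, C3···H2 closes to 2.05 Å at the transition state. Where C10 passes C9, H10···Cl1 closes to 2.20 Å at the saddle. The passage with C4 facing C9 was not computed.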